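The forecaster in this case had the two structures, the bonds that change, the level, the medium and the question asked. It had no number of the calculation: no energy, no length and no bond order. What it saw was this reaction: `C[N:6]=[N+:7]=[N-:2].C1CC[C:4](=[CH2:5])C1>>C[N:6]1[N:7]=[N:2][C:4]2(CCCC2)[CH2:5]1`. As drawn, from left to right, this step is a 1,3-dipolar cycloaddition of an azide to an alkene. Partner A is `C[N:6]=[N+:7]=[N-:2]`, which bears N2, N6 and N7, and partner B is `[CH2:5]=[C:4]1CCCC1`, which bears C4 and C5.

The azide is a chain of three nitrogens, with N6 carrying the methyl group, N7 in the middle with a formal positive charge, and N2 at the end with a formal negative charge. C4 belongs to the five-membered carbon ring, and C5 is the methylene end of the double bond that leaves that ring. Two bonds must form, N6-C5 and N2-C4. They close a new five-membered ring of N6, N7, N2, C4 and C5, and C4 is then shared by both rings. As drawn, N6-N7 drops to a single bond and C5-C4 drops to a single bond, while N7-N2 is drawn double on both sides.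

The forecaster reasoned that neither partner would be electronically biased. It reasoned that the barrier should come mainly from the distortion needed to bend the azide and to pyramidalize the two alkene carbons. The forecaster judged the height of the barrier above the complex of the two partners from these considerations. The bond to the more substituted carbon should lag, so N2-C4 should stand noticeably longer than N6-C5 at the transition state. The forecaster thought that an electronic pull between N2 and C4 would work the other way and keep the difference moderate. Both forming bonds should stay well above their final lengths at that point. The forecaster reasoned that the step should be exothermic, with two sigma bonds gained at the cost of two pi bonds. It concluded that the transition state should be early.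

The calculation can now be taken up item by item, beginning with the height of the climb. What follows is electronic energy at ωB97M-V/def2-TZVP on geometries from B3LYP-D3(BJ)/def2-SVP in the gas phase, with each barrier counted from the complex of the two partners, wherever nothing else is named. Counted from the separated molecules, the calculation yields a barrier that comes to 15.2 kcal/mol in electronic energy above the separated molecules at B3LYP-D3(BJ)/def2-SVP in the gas phase. Counted from the complex of the two partners, the step has a barrier that comes to 25.8 kcal/mol in electronic energy above the complex of the two partners at ωB97M-V/def2-TZVP//B3LYP-D3(BJ)/def2-SVP in the gas phase. The blind forecast of 22.5 kcal/mol for the barrier in electronic energy above the complex of the two partners at ωB97M-V/def2-TZVP//B3LYP-D3(BJ)/def2-SVP in the gas phase came out 3.3 kcal/mol too low.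

The whole path spans a reaction energy that comes to -28.6 kcal/mol in electronic energy between the minima at the two ends of the path at ωB97M-V/def2-TZVP//B3LYP-D3(BJ)/def2-SVP in the gas phase. Each partner pays a price to take on the shape it has at the saddle point. On that price, the electronic distortion energy of partner A at B3LYP-D3(BJ)/def2-SVP in the gas phase, 21.7 kcal/mol, is larger than that of partner B, 7.7 kcal/mol. Against these two costs stands an electronic interaction energy of -14.1 kcal/mol between the two distorted partners at the transition state at B3LYP-D3(BJ)/def2-SVP in the gas phase.

Next come the two forming bonds, taken one at a time. The optimised structure has N6-C5 measuring 2.14 Å at the transition state. The forecast of 2.15 Å for N6-C5 came out 0.01 Å too long, which counts as a hit. The other new bond comes in with N2-C4 measuring 2.20 Å. The forecast of 2.35 Å for N2-C4 came out 0.15 Å too long, which counts as a hit. The finished ring has N6-C5 measuring 1.46 Å at the product end of the path and N2-C4 measuring 1.50 Å.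

What remains is the state of the bonding at the saddle point. The charges are IAO charges and the bond orders are of Wiberg's kind, in the IAO basis, at B3LYP-D3(BJ)/def2-SVP. The bond order of N6-C5 at the transition state, 0.34, and that of N2-C4, 0.33, are about the same. On average the two forming bonds stand at 34% of their change in bond order at the transition state. Within the partners, the calculation has an N6-N7 bond order of 1.43, an N7-N2 bond order of 2.09 and a C5-C4 bond order of 1.54. Along the path the bonds change in one stage. On the position of the transition state along that path, the blind forecast that the transition state would be early holds: this is an early transition state.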